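Look at the ester `COC[C@H:8](C)[CH2:6][O:9][C:5](C)=[O:1]` and ask what sits on the reacting atoms. What does C8 carry? One hydrogen, H8, a methyl group and a methoxymethyl group, and its fourth bond goes to C6, so C8 is a stereocentre as drawn. The ether oxygen of the methoxymethyl group stands one carbon away from C8. And C6? It is a methylene carbon with two hydrogens, joined to C8 on one side and to the ester oxygen O9 on the other. O9 links C6 to C5, the carbonyl carbon of the acetate, and C5 carries a methyl group and the carbonyl oxygen O1.

Now you can read the whole step as drawn: `COC[C@H:8](C)[CH2:6][O:9][C:5](C)=[O:1]>>COC[C:8](C)=[CH2:6].C[C:5](=[O:9])[OH:1]`. As drawn, from left to right, this step is an ester pyrolysis (syn elimination of an acid from a carboxylic or carbonic ester).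

What has to happen between these named atoms? H8 leaves C8 and ends on O1: the H8-C8 bond breaks and the H8-O1 bond forms. The C6-O9 bond breaks as well, and the ester comes apart into two molecules. You count one bond formed and two broken. C8-C6 rises to a double bond, and C8 and C6 become the alkene carbons of `[CH2:6]=[C:8](C)COC`, where C6 is a methylene end and C8 keeps its methyl and methoxymethyl groups. C8 is no longer a stereocentre there. What happens on the acid side? The two oxygens trade roles: O9-C5 rises to a double bond, C5-O1 drops to a single bond, and O1 now carries the former H8. The second product is acetic acid, `C[C:5](=[O:9])[OH:1]`, and C5 keeps its methyl group. At the saddle point the reacting atoms H8, O1, C5, O9, C6 and C8 form a ring of six atoms.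

A bond's progress is the share made of its change in Wiberg bond order from end to end of the path; the energies, electronic, in the gas phase, at B3LYP-D3(BJ)/def2-SVP, count from the minimum at the reactant end of the path. The barrier comes to 49.1 kcal/mol, the reaction energy to +10.9 kcal/mol. The saddle point has H8-O1 at 1.31 Å (bond order 0.36), H8-C8 at 1.31 Å (bond order 0.45) and C6-O9 at 1.99 Å (bond order 0.38). The 68 steps of its class, computed alike, have a median of 53% for how far the three forming and breaking bonds have come at the saddle point, and eight of ten lie between 50% and 55%; here it is 53% on the mean: this step lies inside that span. Halved at the median of their reaction energies, +9.2 kcal/mol, these steps show a median of 52% at the saddle points of the less uphill half and of 54% in the other half: 2 points apart, the less uphill half the less far along, but step by step the tie is weak (a correlation of +0.36 between reaction energy and progress; under +0.50): in this class the two halves do not part clearly; this step is of the more uphill half. Three classes computed alike, in the order of their median reaction energies, each with that median and with the median of how far the bonds have come at its saddle points: 208 steps of the kind a retro-Diels-Alder loss of dinitrogen from the bicyclic adduct of an azine and an alkene: -35.3 kcal/mol, 39%; 153 steps of the kind a hetero-Diels-Alder reaction of a heterodiene with an alkene: -28.7 kcal/mol, 36%; this step's own class, 68 steps: +9.2 kcal/mol, 53%. In this step's class the bonds have come within 3 points of the class's median in eight of ten or more of the steps: so much to allow for on a next step of the class.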